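`C1CCC([C:8]2=[CH:3][CH2:9]O[CH2:1]2)C1`

A cyclopentyl group sits on C8, and that is the one carbon substituent on the ring. C8 is doubly bonded to C3, and C3 carries a single hydrogen. C1 stands next to C8, C9 stands next to C3, and the ring oxygen links C1 to C9. So each carbon that gives up a hydrogen has the ring oxygen on one side and an alkene carbon on the other, and the two differ in one respect: the alkene carbon beside C1 bears the cyclopentyl group, the one beside C9 bears a hydrogen.

The whole reaction, with labels on the reacting atoms: `C1CCC([C:8]2=[CH:3][CH2:9]O[CH2:1]2)C1>>C1CCC([c:8]2[cH:3][cH:9]o[cH:1]2)C1.[H][H]`. Without labels, the reactant is `C1=C(C2CCCC2)COC1`, a dihydrofuran with the cyclopentyl group on an alkene carbon, and the products are the furan `c1cc(C2CCCC2)co1` and dihydrogen `[H][H]`. The step drawn here, read from left to right, is a loss of dihydrogen from a five-membered ring (a 1,4-elimination across the ring).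

Now the bookkeeping, atom by atom. C1 starts with two hydrogens, H1 and one other; C9 also starts with two, H9 and one other. H1 leaves C1 and H9 leaves C9, so the H1-C1 bond breaks and the C9-H9 bond breaks. The new bond is H1-H9, joining those two hydrogens, and they go off as dihydrogen. That makes one bond formed and two broken, all in the same step as drawn.

The other changes are in the ring itself. In a Kekulé drawing of the furan, C1-C8 rises to a double bond and C3-C9 rises to a double bond, while C8-C3 drops to a single bond. The ring ends up with two double bonds, C1-C8 and C3-C9, joined by C8-C3. C1 and C9 each keep their other hydrogen and C3 keeps its own, so in the furan C1, C3 and C9 each have one hydrogen, and C8 has the cyclopentyl group.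

The ring oxygen stays bonded to C1 and to C9, and neither carbon-oxygen bond breaks. The ring stays five-membered, four carbons and one oxygen, from reactant to product. None of the bonds of the cyclopentyl group changes as drawn, and it appears on C8 in the product.

Energies are electronic, at B3LYP-D3(BJ)/def2-SVP in the gas phase, counted from the minimum at the reactant end of the path; how far a bond has come means the share made of its change in Wiberg bond order between the path's two ends.

51.5 kcal/mol up to the saddle point, +12.4 kcal/mol from end to end of the path.

At the saddle point H1-H9 measures 1.06 Å (bond order 0.43), H1-C1 measures 1.51 Å (bond order 0.46) and C9-H9 measures 1.51 Å (bond order 0.46).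

At the saddle point the three forming and breaking bonds have come 48% of their way on the mean; its class, 128 steps computed alike, has a median of 47%, with eight of ten from 45% to 55%: this step lies inside that span.

Up to a reaction energy of +10.1 kcal/mol, their median, these steps make up the less uphill half, with saddle points at a median of 45%; the other half at 48%: in this class the bonds have come less far at the saddle points of the less uphill steps; this step is of the more uphill half.

Three classes, computed alike and ordered by their median reaction energies, each with that median and, behind it, the median of how far the bonds have come at its saddle points: 120 steps of the kind an epoxidation of an alkene by a peracid (the Prilezhaev reaction): -52.6 kcal/mol, 28%; 66 steps of the kind a transfer of two hydrogens from formic acid to a carbonyl group, drawn as one step: -17.7 kcal/mol, 42%; this step's own class, 128 steps: +10.1 kcal/mol, 47%.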